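`COC(=O)[C@@H:4](C)[C:9](=O)[CH:8]=[N+:7]=[N-:3]`

Reacting atoms first. C9 is a ketone carbon flanked by C4 and C8; C8 is a diazo carbon bearing one hydrogen, and C4 carries one hydrogen, a methyl group and a methyl ester group. The reaction as drawn: `COC(=O)[C@@H:4](C)[C:9](=O)[CH:8]=[N+:7]=[N-:3]>>COC(=O)[C@@H:4](C)[CH:8]=[C:9]=O.[N:7]#[N:3]`. As drawn, from left to right, this step is a Wolff rearrangement.

On the left stands a single molecule, the diazo ketone `COC(=O)[C@@H:4](C)[C:9](=O)[CH:8]=[N+:7]=[N-:3]`, with its carbon chain running from the ester carbonyl through C4 and C9 to C8. On the right stand two molecules, the ketene `COC(=O)[C@@H:4](C)[CH:8]=[C:9]=O` and dinitrogen `[N:7]#[N:3]`. The new bond is C4-C8: C4 passes from C9 to C8, with its hydrogen, methyl group and ester group attached. C4-C9 is gone. C8-N7 breaks as well, and N7 and N3 leave as dinitrogen. On the left, N7 carries a formal plus charge and N3 a formal minus charge; the dinitrogen molecule has no formal charges. N7-N3 is drawn double on the left and triple on the right. C9-C8 rises to a double bond, and C9 ends as the ketene carbon bearing the oxygen. On the product side, C8 is bonded to its hydrogen, C4 and C9.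

All energies are electronic energies in the gas phase; both levels are run on one set of geometries, from B3LYP-D3(BJ)/def2-SVP; by reaction energy is meant the difference between the separate, relaxed molecules of the two sides. At B3LYP/def2-SVP this step's reaction energy is -23.9 kcal/mol; at B3LYP-D3(BJ)/def2-SVP it is -20.5 kcal/mol; the shift is +3.4 kcal/mol. For this class (110 counted steps), the same change of level shifts the reaction energy by +3.0 kcal/mol in the median, by +2.1 kcal/mol to +3.8 kcal/mol in eight of ten; this step, one of those counted, lies inside that span. With a further step of this class in hand, add 3.0 kcal/mol to its reaction energy at B3LYP/def2-SVP to estimate the one at B3LYP-D3(BJ)/def2-SVP; 0.9 kcal/mol is the margin, that span's farthest reach from its median; that margin is on the change of level alone. Worked on this step, -23.9 kcal/mol plus 3.0 kcal/mol makes -20.9 kcal/mol, against -20.5 kcal/mol at B3LYP-D3(BJ)/def2-SVP; the two values lie 0.4 kcal/mol apart, inside the margin. With the geometries unchanged, a better level, ωB97M-V/def2-TZVP, gives this step a reaction energy of -32.6 kcal/mol.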